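The bonds at stake can be read from `C[C@:5](c1ccccc1)([CH3:6])[O:1][CH:7]=[O:8]>>C[C:5](c1ccccc1)=[CH2:6].[O:1]=[CH:7][OH:8]`. One bond has to be made: H6-O8 forms. Two have to go: H6-C6 breaks, and C5-O1 breaks. The step drawn here, read from left to right, is an ester pyrolysis (syn elimination of an acid from a carboxylic or carbonic ester).

The reactant, `C[C:5]([CH3:6])([O:1][CH:7]=[O:8])c1ccccc1`, is the formate ester of a tertiary alcohol. Its alkyl oxygen is O1, bonded to C5 on one side and to the formyl carbon C7 on the other, and C7 also carries the carbonyl oxygen O8 and one hydrogen. The two products are the alkene alpha-methylstyrene, `C=C(C)c1ccccc1`, and formic acid, `O=CO`.

Start with the hydrogen. H6 belongs to the methyl group C6 and ends up on O8, the carbonyl oxygen of the ester. That gives the new bond H6-O8, and H6-C6 breaks. On the other side of the molecule C5-O1 breaks, which parts the formate unit from the carbon skeleton. Three further bonds stay in place and change their order. C6-C5 rises to a double bond, and this is the alkene of the product. O1-C7 rises to a double bond and C7-O8 drops to a single bond. The ester's alkyl oxygen O1 thus becomes the carbonyl oxygen of the acid, and O8 becomes its hydroxyl oxygen. The count for the step is one bond formed, two broken and three changed in order. At the saddle point the reacting atoms H6, O8, C7, O1, C5 and C6 form a ring of six atoms.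

Now for what the reacting atoms carry. C5 has no hydrogen: its four neighbours are O1, C6, a second methyl group and a phenyl ring. The phenyl ring and the second methyl group stay on C5 in the alkene, where C6 is the methylene end of the double bond. C6 starts as a plain methyl group with three hydrogens and keeps two of them. The second methyl group on C5 carries hydrogens of the same kind, and the drawing takes H6 from the group labelled C6. C7 bears one hydrogen besides its two oxygens, and that hydrogen stays on C7 in formic acid.

At B3LYP-D3(BJ)/def2-SVP in the gas phase: electronic energies, counted from the minimum at the reactant end of the path; a bond's progress is the share made of its change in Wiberg bond order between the path's two ends. 35.4 kcal/mol is the barrier, +5.3 kcal/mol the reaction energy. At the saddle point H6-O8 measures 1.44 Å (bond order 0.27), H6-C6 measures 1.24 Å (bond order 0.58) and C5-O1 measures 2.28 Å (bond order 0.19). 51%: so far, on the mean, the three forming and breaking bonds have come at the saddle point; over 217 steps of the class, computed alike, the median is 53%, and the middle eight tenths run from 50% to 55%: this step lies at the lower edge of that span, within a point of its end. Halved at the median of their reaction energies, +8.8 kcal/mol, these steps show a median of 52% at the saddle points of the less uphill half and of 53% in the other half: within a point of each other: in this class the two halves do not part; this step is of the less uphill half. Three classes, computed alike and ordered by their median reaction energies, each with that median and, behind it, the median of how far the bonds have come at its saddle points: 144 steps of the kind a reduction of a carbonyl group by a borane (hydride from boron to carbon): -41.0 kcal/mol, 31%; 153 steps of the kind a hetero-Diels-Alder reaction of a heterodiene with an alkene: -28.7 kcal/mol, 36%; this step's own class, 217 steps: +8.8 kcal/mol, 53%. Within 3 points of the median of this step's class: there lie eight of ten or more of its steps, and so much a next step of the class has to allow for.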